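The bonds to make and the double bonds to give up carry their atom labels in this drawing: `C[C:6](O)=[O:2].N/[CH:3]=[CH:8]\N>>C[C:6]1(O)[O:2][CH:8](N)[CH:3]1N`. In this step, as in every member of its class, a carbon-carbon bond forms, a carbon-oxygen bond forms, a carbon-carbon double bond becomes a single bond and a carbon-oxygen double bond becomes a single bond; the members are steps that start from two molecules, all from a public data set and recomputed here. The class takes in which changing bonds share an atom and leaves out all else in a structure; in size the members go up to 10 non-hydrogen atoms.

Two bonds have to be made, both between the two molecules: C6-C3 forms, joining carbon to carbon, and O2-C8 forms, joining oxygen to carbon. Two double bonds have to give way, one in each molecule: C8-C3 drops to a single bond and C6-O2 drops to a single bond. One molecule is acetic acid. Its carboxyl carbon C6 carries a methyl group and a hydroxyl group, and O2 is the carbonyl oxygen, bonded to C6 alone. The other molecule is diaminoethene, an open chain of two carbons. C3 and C8 are its two alkene carbons, and each carries one amino group and one hydrogen. Neither molecule contains a ring as drawn. In the product, C6, O2, C8 and C3 make up a new four-membered ring, an oxetane with one oxygen and three carbons. O2 links C6 and C8, and C3 is the ring carbon between C6 and C8. C6 now bears the methyl and hydroxyl groups on top of its two ring bonds, while C8 and C3 each bear an amino group and a hydrogen.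

In this class two molecules meet at the saddle point; its barriers here are measured from the separated molecules, at B3LYP-D3(BJ)/def2-SVP, on that level's own geometries and harmonic frequencies, each gas ideal at 1 atm, 298.15 K. Zero-point energy, thermal enthalpy and entropy all change on the way up; the first two changes, and minus the temperature times the third, make the electronic barrier a free energy of activation. In electronic energy the barrier is 36.6 kcal/mol, in free energy 51.9 kcal/mol: this step's correction comes to +15.3 kcal/mol. Taken alone the entropy term amounts to +15.1 kcal/mol; joining two freely moving molecules into one unit at the saddle point trades translation and rotation for vibration. +13.7 kcal/mol is the median correction over 181 of the class's steps, and +12.1 kcal/mol to +15.3 kcal/mol holds four in five of them; the step told here lies at the upper end of that range. With only the electronic barrier of a further step in hand: add 13.7 kcal/mol, keep 1.6 kcal/mol as margin; at least four of five counted steps lay inside. Checked on this step itself: 50.3 kcal/mol from the rule, 51.9 kcal/mol from the calculation, a distance of 1.6 kcal/mol, inside the margin.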